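`N#C[C:4]#[N+:5][O-:1].CC(C)(C)[C:6](c1ncco1)=[S:2]`

One swap separates the two reactions: the group on C6 is oxazol-2-yl in `CC(C)(C)[C:6](=[S:2])c1ncco1` and ethyl in `CC[C:6](=[S:2])C(C)(C)C`. Everything else stays put, the tert-butyl group on C6 included, and the other partner is `N#CC#[N+][O-]` in both. The oxazol-2-yl group is a five-membered ring with one oxygen and one nitrogen, attached through the carbon between them; the ethyl group is a plain two-carbon chain.

Drawn out for the oxazol-2-yl member: `N#C[C:4]#[N+:5][O-:1].CC(C)(C)[C:6](c1ncco1)=[S:2]>>CC(C)(C)[C@:6]1(c2ncco2)[O:1][N:5]=[C:4](C#N)[S:2]1`. Two bonds form, C4-S2 and O1-C6, and a five-membered ring closes through O1, N5, C4, S2 and C6. S2-C6 drops to a single bond. C4-N5 is drawn triple on the left and double in the product, and C4 keeps its cyano group. The varied group stands directly on C6, an atom that gains a bond to O1. S2, one end of the other new bond, is the neighbour of C6.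

Questions to keep in mind: how high is the barrier with each group? Does the bond at C6 come as far in both members? What about C4-S2, one atom further from the group? How evenly do the two new bonds form, and where does the step end?

Energies now. Unless the sentence names something else, read every energy as electronic energy at ωB97M-V/def2-TZVP on geometries from B3LYP-D3(BJ)/def2-SVP in the gas phase and every barrier as measured from the separated molecules. In the calculation, from the ethyl member to the oxazol-2-yl member the barrier in electronic energy above the separated molecules at ωB97M-V/def2-TZVP//B3LYP-D3(BJ)/def2-SVP in the gas phase goes up by 1.1 kcal/mol, from 5.0 kcal/mol to 6.1 kcal/mol.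

Next, the two transition states; in each, the five reacting atoms form a ring. Bond orders are Wiberg bond orders in the IAO basis, at B3LYP-D3(BJ)/def2-SVP. The group stands on C6. The bond to take up now is O1-C6. The share of its change in bond order that O1-C6 has made at the transition state of the ethyl member, 19%, is larger than that at the transition state of the oxazol-2-yl member, 13%. Then C4-S2, member by member: C4-S2 has covered 31% of the way to its product bond order at the transition state of the oxazol-2-yl member, and C4-S2 has covered 26% of the way to its product bond order at the transition state of the ethyl member. Inside the oxazol-2-yl member, C4-S2 is further along than O1-C6 at the transition state of the oxazol-2-yl member.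

Both new bonds at once, then. The mean share of their change in bond order that the two forming bonds have made at the transition state of the ethyl member, 22%, and that at the transition state of the oxazol-2-yl member, 22%, are about the same. Where on the path do the saddle points stand? The transition state is early in both members. And how evenly do the two bonds change? The synchronicity at the transition state of the oxazol-2-yl member, 0.59, is smaller than that at the transition state of the ethyl member, 0.84.

Now the closed ring at the end of the step. The reaction energy in electronic energy between the separate, relaxed molecules of the two sides at ωB97M-V/def2-TZVP//B3LYP-D3(BJ)/def2-SVP in the gas phase for the oxazol-2-yl member, -46.1 kcal/mol, is higher than that for the ethyl member, -49.6 kcal/mol.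

One more look at the barriers, on the geometries' own footing. The barrier in electronic energy above the separated molecules at B3LYP-D3(BJ)/def2-SVP in the gas phase for the ethyl member, 1.8 kcal/mol, and that for the oxazol-2-yl member, 1.9 kcal/mol, are about the same.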